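Take the step as drawn: `O=[N+]([O-])/[CH:7]=[CH:9]/[CH:8]=[CH2:3].CCC(=O)/[CH:2]=[CH:1]/C>>CCC(=O)[C@@H:2]1[C@H:7]([N+](=O)[O-])[CH:9]=[CH:8][CH2:3][C@H:1]1C`. Two bonds have to be made, C3-C1 and C7-C2, and they tie the two end carbons of the nitro-bearing chain to the two alkene carbons of the ketone. Alongside them, C1-C2 drops to a single bond, C3-C8 drops to a single bond and C9-C7 drops to a single bond, while C8-C9 rises to a double bond. No atom leaves either molecule. The carbons C1, C2, C7, C9, C8 and C3 close into one ring of six, with the nitro group on C7, the propanoyl group on C2 and the methyl group on C1. The step drawn here, read from left to right, is a Diels-Alder reaction. The transition state on this path is endo, with the ketone's carbonyl group s-cis to the reacting C1-C2 double bond.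

How high is the climb to that transition state, and which number should a chemist planning this step write down? What zero does that number stand on?

Unless the sentence names something else, read every energy as electronic energy at ωB97M-V/def2-TZVP on geometries from B3LYP-D3(BJ)/def2-SVP in the gas phase and every barrier as measured from the separated molecules. On that convention the calculation puts the step at a barrier of 15.7 kcal/mol at ωB97M-V/def2-TZVP//B3LYP-D3(BJ)/def2-SVP in the gas phase, in electronic energy, above the separated molecules.

Now walk from that bare electronic energy through the other kinds of energy, keeping the same zero. Next comes a barrier of 18.0 kcal/mol at ωB97M-V/def2-TZVP//B3LYP-D3(BJ)/def2-SVP in the gas phase, in electronic energy with zero-point energy, above the separated molecules. Beside that stands a barrier of 16.9 kcal/mol at ωB97M-V/def2-TZVP//B3LYP-D3(BJ)/def2-SVP in the gas phase, in enthalpy, above the separated molecules. The move to free energy brings a barrier of 32.5 kcal/mol at ωB97M-V/def2-TZVP//B3LYP-D3(BJ)/def2-SVP in the gas phase, in free energy (harmonic, 1 atm), above the separated molecules. A different handling of the low modes gives a barrier of 32.8 kcal/mol at ωB97M-V/def2-TZVP//B3LYP-D3(BJ)/def2-SVP in the gas phase, in free energy (low modes after Grimme, 1 atm), above the separated molecules.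

One choice remains for a free energy. The standard state of a free energy for dissolved molecules is the fixed concentration at which each species is counted, in place of the fixed pressure used for a gas. On that footing the two treatments come out as a barrier of 30.6 kcal/mol at ωB97M-V/def2-TZVP//B3LYP-D3(BJ)/def2-SVP in the gas phase, in free energy (harmonic, 1 M), above the separated molecules and a barrier of 31.0 kcal/mol at ωB97M-V/def2-TZVP//B3LYP-D3(BJ)/def2-SVP in the gas phase, in free energy (low modes after Grimme, 1 M), above the separated molecules.

From where is the barrier counted? Taken from the other zero, the step carries a barrier of 19.2 kcal/mol at ωB97M-V/def2-TZVP//B3LYP-D3(BJ)/def2-SVP in the gas phase, in electronic energy, above the complex of the two partners. The same zero also carries a barrier of 22.9 kcal/mol at ωB97M-V/def2-TZVP//B3LYP-D3(BJ)/def2-SVP in the gas phase, in free energy (low modes after Grimme, 1 atm), above the complex of the two partners.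

As for the distance between the two zeros, counted from the complex of the two partners the barrier in electronic energy at B3LYP-D3(BJ)/def2-SVP in the gas phase is 6.1 kcal/mol higher than counted from the separated molecules. Keep basis-set superposition in mind: with a double-zeta basis, partners that sit close use each other's basis functions, so the complex and the saddle point both come out a few kcal/mol too low relative to the separated molecules.

Where does the step lead? The path shows a -29.9 kcal/mol reaction energy at B3LYP-D3(BJ)/def2-SVP in the gas phase, in electronic energy, between the minima at the two ends of the path. The ring closure has a -34.6 kcal/mol reaction energy at ωB97M-V/def2-TZVP//B3LYP-D3(BJ)/def2-SVP in the gas phase, in electronic energy, between the minima at the two ends of the path.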